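The question is how high the barrier of the step `[N-:8]=[N+:4]=[O:6].CC(=O)N(C)C[C:2]#[CH:1]>>CC(=O)N(C)C[c:2]1[n:8][n:4][o:6][cH:1]1` is, and what that number depends on. C1 is the end of the alkyne and carries one hydrogen. C2 carries a methylene group, which leads to a nitrogen bearing a methyl group and an acetyl group. In the three-atom partner, N4 sits in the middle, with O6 at one end and N8 at the other. The bond O6-C1 forms and the bond N8-C2 forms, so a ring of five atoms closes.

As drawn, from left to right, this step is a 1,3-dipolar cycloaddition of nitrous oxide to an alkyne.

The forecaster reasoned that nitrous oxide would be a reluctant dipole with low frontier orbitals. It reasoned that bending its stiff framework would cost distortion energy. The forecaster thought that the alkyne would be a poor partner and that the saturated tether on C2 would hardly perturb the orbitals. The forecaster concluded that these costs would set the barrier. For the energy of the whole step, two new bonds in exchange for two lost pi bonds should release energy. The forecaster expected the weak nitrogen-oxygen bond and the adjacent nitrogen-nitrogen bond of the ring to eat into that gain. The forecaster concluded that the step should stay downhill.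

For the numbers that follow, energies are given in electronic energy at ωB97M-V/def2-TZVP//B3LYP-D3(BJ)/def2-SVP in the gas phase and a barrier is counted from the separated molecules, unless something else is named. The saddle point has a barrier of 27.5 kcal/mol above the separated molecules, in electronic energy at ωB97M-V/def2-TZVP//B3LYP-D3(BJ)/def2-SVP in the gas phase.

The blind forecast of 27.0 kcal/mol for the barrier in electronic energy above the separated molecules at ωB97M-V/def2-TZVP//B3LYP-D3(BJ)/def2-SVP in the gas phase lies 0.5 kcal/mol under the calculated value and counts as a hit.

The same saddle point carries other numbers, one for each kind of energy. The next kind gives a barrier of 28.2 kcal/mol above the separated molecules, in electronic energy with zero-point energy at ωB97M-V/def2-TZVP//B3LYP-D3(BJ)/def2-SVP in the gas phase. One kind further on stands a barrier of 27.5 kcal/mol above the separated molecules, in enthalpy at ωB97M-V/def2-TZVP//B3LYP-D3(BJ)/def2-SVP in the gas phase. The move to free energy is the next one, and here going from electronic energy to free energy (harmonic, 1 atm) at B3LYP-D3(BJ)/def2-SVP in the gas phase raises the barrier, counted from the separated molecules, by 11.1 kcal/mol. The count then arrives at a barrier of 38.6 kcal/mol above the separated molecules, in free energy (harmonic, 1 atm) at ωB97M-V/def2-TZVP//B3LYP-D3(BJ)/def2-SVP in the gas phase. A separate treatment of the low modes gives a barrier of 39.2 kcal/mol above the separated molecules, in free energy (low modes after Grimme, 1 atm) at ωB97M-V/def2-TZVP//B3LYP-D3(BJ)/def2-SVP in the gas phase.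

For dissolved molecules the standard state of a free energy is a concentration of a mole per litre. On this footing the harmonic count comes to a barrier of 36.7 kcal/mol above the separated molecules, in free energy (harmonic, 1 M) at ωB97M-V/def2-TZVP//B3LYP-D3(BJ)/def2-SVP in the gas phase. The count with the low modes treated apart comes to a barrier of 37.3 kcal/mol above the separated molecules, in free energy (low modes after Grimme, 1 M) at ωB97M-V/def2-TZVP//B3LYP-D3(BJ)/def2-SVP in the gas phase.

The starting point of the count is the remaining question. The two partners can also begin as a complex, and the calculation then finds a barrier of 30.5 kcal/mol above the complex of the two partners, in electronic energy at ωB97M-V/def2-TZVP//B3LYP-D3(BJ)/def2-SVP in the gas phase. The free energy from this same start comes to a barrier of 32.2 kcal/mol above the complex of the two partners, in free energy (low modes after Grimme, 1 M) at ωB97M-V/def2-TZVP//B3LYP-D3(BJ)/def2-SVP in the gas phase.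

Where does the step lead? The step has a reaction energy of -42.9 kcal/mol between the minima at the two ends of the path, in electronic energy at ωB97M-V/def2-TZVP//B3LYP-D3(BJ)/def2-SVP in the gas phase. The same path has a reaction energy of -41.0 kcal/mol between the minima at the two ends of the path, in electronic energy at B3LYP-D3(BJ)/def2-SVP in the gas phase. The step also has a reaction energy of -48.4 kcal/mol between the separate, relaxed molecules of the two sides, in electronic energy at ωB97M-V/def2-TZVP//B3LYP-D3(BJ)/def2-SVP in the gas phase.

The blind forecast of -27.0 kcal/mol for the reaction energy in electronic energy between the separate, relaxed molecules of the two sides at ωB97M-V/def2-TZVP//B3LYP-D3(BJ)/def2-SVP in the gas phase lies 21.4 kcal/mol over the calculated value.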